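Here is a step with a barrier quoted for it: how far, and which way, is that barrier corrected between its two kinds of energy, and what margin do I keep on a further step of its class?

Start from what sits on the reacting atoms in `N[C-:6](N)[NH+:9]=[CH2:5].C[CH2:2]C>>C[CH:2](C)[CH2:5][NH:9][CH:6](N)N`: C6 carries two amino groups and C2 carries two methyl groups. The class of this step gathers steps that start from two molecules, drawn from a public data set and recomputed at one level, in each of which, as here, a carbon-carbon bond forms, a carbon-hydrogen bond forms, a carbon-hydrogen bond breaks and a carbon-nitrogen double bond becomes a single bond. Of a structure only the changing bonds, and which of them have an atom in common, decide on membership; 9 non-hydrogen atoms is the largest member's size.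

The molecule `[CH2:5]=[NH+:9][C-:6](N)N` has C5, N9 and C6 in a row. C5 is a methylene end, double-bonded to N9; N9 holds one hydrogen and the formal positive charge; C6, singly bonded to N9, holds the formal negative charge. The molecule `C[CH2:2]C` is propane, and C2 is its central carbon, with H2 as one of the two hydrogens there. C2-H2 breaks and C6-H2 forms, which puts H2 on C6. C2-C5 forms between the central carbon of propane and the methylene end. C5-N9 drops to a single bond. At the saddle point the reacting atoms C2, H2, C6, N9 and C5 make a ring of five atoms. In the product `C[CH:2](C)[CH2:5][NH:9][CH:6](N)N`, C2 bears C5 where it bore H2, C5 is a methylene group between C2 and N9, N9 is an uncharged amine nitrogen with its one hydrogen, and C6 is an uncharged carbon with the former H2 on it.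

The two barriers told here count from the separated molecules; in this class two molecules meet at the saddle point; all at B3LYP-D3(BJ)/def2-SVP, geometries and harmonic frequencies too, as ideal gases at 298.15 K and 1 atm each. Zero-point energy, thermal enthalpy and entropy all change on the way up; the first two changes, and minus the temperature times the third, make the electronic barrier a free energy of activation. +11.3 kcal/mol: that is the correction of this step, whose barrier is 32.9 kcal/mol in electronic energy and 44.2 kcal/mol in free energy. The entropy term alone comes to +12.9 kcal/mol: at the saddle point two molecules move as one unit, and free motion has turned into vibration. In the 47 steps counted for this class the median correction is +9.7 kcal/mol, four in five from +8.0 kcal/mol to +11.7 kcal/mol; this step's correction lies inside that range. Adding 9.7 kcal/mol to the electronic barrier of each of these steps gave the one in free energy to within 2.0 kcal/mol in at least four cases in five: the margin to keep. Applied here the rule yields 42.6 kcal/mol, the calculation 44.2 kcal/mol; that leaves 1.6 kcal/mol, which is inside the margin.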